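Bonds to keep straight in `CC(=O)O[C:9]1=[C:4](C)[CH2:3][O:2][C:6](=O)[CH2:1]1>>CC(=O)O[C:9]([C:4](C)=[CH2:3])=[CH2:1].O=[C:6]=[O:2]`: C1-C6, C3-O2, C1-C9, C4-C3, O2-C6 and C9-C4. As drawn, from left to right, this step is a retro-hetero-Diels-Alder loss of carbon dioxide from a 3,6-dihydro-2-pyranone to a diene.

Now the reactant, for my own later reading. `CC(=O)O[C:9]1=[C:4](C)[CH2:3][O:2][C:6](=O)[CH2:1]1` is a ring of six atoms; read round, it goes C9, C4, C3, O2, C6, C1 and back to C9. C9 and C4 carry the ring's one carbon-carbon double bond. C9 also bears an acetoxy group through that group's oxygen, and none of the acetoxy bonds appear among the changes. C4 bears a methyl group. C3 is a methylene carbon joined to the ring oxygen O2. C6 is the carbonyl carbon of the ring ester, bonded to O2, to C1 and to its exocyclic oxygen. C1 is a second methylene, lying between C6 and C9.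

Two bonds break: C1-C6 and C3-O2. One way round the ring these two are linked through O2-C6 alone; the other way, through C1-C9, C9-C4 and C4-C3. No pair of atoms that starts unbonded ends up bonded, so everything else is a change of order. C1-C9 rises to a double bond, C4-C3 rises to a double bond, O2-C6 rises to a double bond, and C9-C4 drops to a single bond. C1 and C3 each keep their two hydrogens, and no hydrogen moves between atoms.

The ring is gone on the right-hand side: C6 departs with O2 and its exocyclic oxygen as `O=C=O`, and the open chain `[CH2:3]=[C:4](C)[C:9](=[CH2:1])OC(C)=O` remains, with methylene ends at C1 and C3, the acetoxy group on C9 and the methyl group on C4.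

Counted from the reactant at its lowest located minimum: electronic energies, gas phase, geometries from B3LYP-D3(BJ)/def2-SVP throughout. The barrier of this step: 40.0 kcal/mol at B3LYP/def2-SVP; 39.4 kcal/mol at B3LYP-D3(BJ)/def2-SVP; the move, -0.6 kcal/mol. The 476 steps of its class computed alike show -1.0 kcal/mol in the median for that change, eight of ten between -1.7 kcal/mol and -0.1 kcal/mol: this step lies inside that span. A next step of this class computed alike: its barrier at B3LYP/def2-SVP plus the class's median, give or take 0.9 kcal/mol, is what to expect at B3LYP-D3(BJ)/def2-SVP: it held in eight of ten or more of these steps. On this step itself 40.0 kcal/mol with the median added gives 39.0 kcal/mol, 0.4 kcal/mol from the 39.4 kcal/mol at B3LYP-D3(BJ)/def2-SVP: within that allowance.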